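Which bonds have to be made, and which have to be broken, to reach the right-hand side of `CO[c:4]1[cH:8][cH:2]o[cH:3]1.c1csc([CH:5]=[O:6])c1>>CO[C:4]1=[CH:8][C@@H:2]2O[C@H:3]1[O:6][C@@H:5]2c1cccs1`?

The step drawn here, read from left to right, is a hetero-Diels-Alder reaction of a diene with a heterodienophile.

What are the two molecules on the left? The diene `CO[c:4]1[cH:8][cH:2]o[cH:3]1` is a furan, a five-membered ring of C2, C8, C4, C3 and one oxygen, with C2 and C3 both bonded to that oxygen. The heterodienophile `[O:6]=[CH:5]c1cccs1` is an aldehyde: its carbon C5 is double-bonded to O6 and stands on a thiophene ring, at a ring carbon next to sulfur.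

Which bonds are new on the product side? C2-C5 forms, and C3-O6 forms.

Which bonds are gone? No bond breaks outright. C2-C8 drops to a single bond. C4-C3 drops to a single bond. C5-O6 drops to a single bond. C8-C4 rises to a double bond.

What is the molecule on the right? The product `CO[C:4]1=[CH:8][C@@H:2]2O[C@H:3]1[O:6][C@@H:5]2c1cccs1` is a bicycle with C2 and C3 as its bridgeheads, linked by the furan oxygen, by the pair C8 and C4, and by the pair C5 and O6.

What sits at the reacting atoms? C4 carries the methoxy group, and C5 carries the thiophene ring and one hydrogen. C2, C3 and C8 each carry one hydrogen. C3 is bonded to two oxygens in the product, the furan oxygen and O6. C2, C3 and C5 are drawn with a defined configuration.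

The two levels differ in how the energy is computed, not in the structures: the geometries are those of B3LYP-D3(BJ)/def2-SVP; a reaction energy is the difference between the separate, relaxed molecules of the two sides; the energies are electronic, in the gas phase.

This step's reaction energy reads 4.5 kcal/mol at B3LYP-D3(BJ)/def2-SVP and 8.9 kcal/mol at B3LYP-D3(BJ)/def2-TZVP: the reaction energy shifts by +4.4 kcal/mol.

Within the class, over 648 counted steps, the shift has its median at +6.6 kcal/mol; +4.2 kcal/mol to +7.8 kcal/mol holds eight of ten; this step is among those counted and lies inside that span.

For a further step of this class, the reaction energy at B3LYP-D3(BJ)/def2-TZVP is estimated as the one at B3LYP-D3(BJ)/def2-SVP plus 6.6 kcal/mol, allowing 2.4 kcal/mol, that span's farthest reach from its median; the margin is on the shift between the two levels alone, not on how accurate either level is.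

Worked on this step, 4.5 kcal/mol plus 6.6 kcal/mol makes 11.1 kcal/mol; the value computed at B3LYP-D3(BJ)/def2-TZVP is 8.9 kcal/mol, 2.2 kcal/mol away, inside the margin. With the geometries unchanged, a better level, ωB97M-V/def2-TZVP, gives this step a reaction energy of -1.0 kcal/mol.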